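`C[C@@H:7](CC#N)[C:6](=O)[CH:8]=[N+:2]=[N-:4]`

The bonds to keep an eye on are C7-C8, C7-C6 and C8-N2, and here they stand in the drawn step: `C[C@@H:7](CC#N)[C:6](=O)[CH:8]=[N+:2]=[N-:4]>>C[C@@H:7](CC#N)[CH:8]=[C:6]=O.[N:2]#[N:4]`. The step drawn here, read from left to right, is a Wolff rearrangement. One bond forms, C7-C8, and two break, C7-C6 and C8-N2. The starting material is a diazo ketone, `C[C@@H:7](CC#N)[C:6](=O)[CH:8]=[N+:2]=[N-:4]`, an open chain with no ring anywhere in it. C6 is the ketone carbon: it bears the oxygen and has C7 on one side and C8 on the other. C8 bears one hydrogen and the diazo group, in which N2 is bonded to C8 and N4 is the end atom; as drawn, N2 carries the formal plus charge and N4 the formal minus charge. C7 is a stereocentre with four different things on it: a hydrogen, a methyl group, a methylene that leads on to the cyano group, and C6. The cyano group carries no label, and none of its bonds change as drawn. C7 takes its hydrogen, its methyl group and its cyanomethyl arm with it from C6 to C8, and it is still a stereocentre on the right of the arrow. That side holds two molecules. One is `C[C@H:7]([CH:8]=[C:6]=O)CC#N`, a ketene: the new C7-C8 bond ties the stereocentre to C8, and C6-C8 rises to a double bond, with C6 bearing its oxygen and C8 its one hydrogen. The other is `[N:2]#[N:4]`, free nitrogen, in which N2-N4 is a triple bond. Both barriers are electronic energies in the gas phase, counted from the reactant at its lowest located minimum, on geometries from B3LYP-D3(BJ)/def2-SVP. The barrier of this step: 43.2 kcal/mol at B3LYP-D3(BJ)/def2-SVP; 37.8 kcal/mol at B3LYP-D3(BJ)/def2-TZVP; the move, -5.4 kcal/mol. That move has a median of -5.7 kcal/mol in its class (101 steps computed alike) and runs from -6.2 kcal/mol to -4.9 kcal/mol in eight of ten: this step lies inside that span. A next step of this class computed alike: its barrier at B3LYP-D3(BJ)/def2-SVP plus the class's median, give or take 0.8 kcal/mol, is what to expect at B3LYP-D3(BJ)/def2-TZVP: it held in eight of ten or more of these steps. For this step the sum is 37.5 kcal/mol and the barrier at B3LYP-D3(BJ)/def2-TZVP 37.8 kcal/mol: 0.3 kcal/mol apart, within the allowance; taken as it is, the barrier at B3LYP-D3(BJ)/def2-SVP misses that at B3LYP-D3(BJ)/def2-TZVP by 5.4 kcal/mol; this step is itself among the 101 steps counted.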